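`Fc1ccc([C:9]2=[C:4](Cl)[C:6](=[O:10])[C:5](=[O:7])[O:3]2)cc1>>[O+:7]#[C-:5].Fc1ccc([C:9](=[O:3])[C:4](Cl)=[C:6]=[O:10])cc1`

`CC(C)[C:9]1=[C:4](Cl)[C:6](=[O:10])[C:5](=[O:7])[O:3]1>>CC(C)[C:9]([C:4](Cl)=[C:6]=[O:10])=[O:3].[C-:5]#[O+:7]`

The pair shown is made of two reactions of a single class: from left to right as drawn, a loss of carbon monoxide from a furan-2,3-dione to an alpha-oxoketene each time.

One group is different between the two structures: the 4-fluorophenyl member carries a 4-fluorophenyl ring on C9, and the isopropyl member carries an isopropyl group on that same carbon. On the left-hand side of each reaction stands a single molecule, a five-membered ring of O3, C5, C6, C4 and C9. C5 carries the oxygen O7 outside the ring, C6 carries O10, and C4 carries a chlorine. On the right-hand side stand two molecules: carbon monoxide, made of C5 and O7, and an open-chain alpha-oxoketene. In both members the bonds O3-C5 and C5-C6 are gone on the right, so the ring is open. No bond joins two atoms that are unconnected on the left. The right-hand side differs in its bond orders between atoms already joined: O3-C9 rises to a double bond, C6-C4 rises to a double bond, C5-O7 rises to a triple bond, and C4-C9 drops to a single bond. On the left the changed group sits on the ring carbon C9, directly on an atom whose bonds change and next to O3, one end of a broken bond. On the right it sits on the ketone carbon C9, joined to O3 and to C4 of the ketene unit.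

For both members the reaction energy is taken between the separate, relaxed molecules of the two sides, right-hand side less left-hand side; a difference of 1.0 kcal/mol or less is too close to call; above that, the lower reaction energy is the more negative or less positive one; structures are not part of the comparison: reactants and products are the gas-phase ones in both media; neither the kind of energy nor the level changes: each number is an electronic reaction energy at B3LYP-D3(BJ)/def2-SVP.

In the gas phase the 4-fluorophenyl member shows a reaction energy of 29.0 kcal/mol, the isopropyl member one of 25.3 kcal/mol; the difference comes to 3.7 kcal/mol, and the lower value belongs to the isopropyl member.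

Taken in a conductor-like polarizable continuum model of acetonitrile, the reaction energy is 31.2 kcal/mol in the 4-fluorophenyl member's case and 27.6 kcal/mol in the isopropyl member's; the difference comes to 3.6 kcal/mol, and the lower value belongs to the isopropyl member.

Subtracting the 4-fluorophenyl member's reaction energy from the isopropyl member's gives the energy of a formal exchange: the isopropyl member's reaction forwards, the 4-fluorophenyl member's backwards.

From the gas phase to the conductor-like model of acetonitrile, +2.2 kcal/mol is the shift of the 4-fluorophenyl member's reaction energy and +2.3 kcal/mol that of the isopropyl member's; the difference was -3.7 kcal/mol and becomes -3.6 kcal/mol: a change of 0.1 kcal/mol.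

For this class the count runs over 341 pairs, which draw on 235 reactions: a pair's difference changes by a median of 0.4 kcal/mol, against 1.7 kcal/mol for a reaction energy alone, both as sizes; in eight pairs out of ten the change is 1.0 kcal/mol or less; for the 196 pairs that can be ranked in the gas phase, the ranking in the conductor-like model of acetonitrile is the same in 185, reversed in 1 and too close to call in 10; that count includes this pair.

Looking ahead to the next pair of this class, estimate the difference in the conductor-like model of acetonitrile by the one in the gas phase; eight times out of ten the two lie within 1.0 kcal/mol; of the 196 ranked pairs the ranking survives in 185; one reaction energy alone shifts by 1.7 kcal/mol in the median, at least double the 0.4 kcal/mol of a difference; whether the continuum model is right in itself, these counts do not say.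

The rule, applied to this pair, misses by 0.1 kcal/mol, within the 1.0 kcal/mol allowed; and the isopropyl member keeps the lower reaction energy from the gas phase to the conductor-like model of acetonitrile.

How often such an estimate holds was counted on some computed cases of the class; for further cases it may hold less often.

With the geometries unchanged, a better level, ωB97M-V/def2-TZVP, gives gas-phase reaction energies of +20.5 kcal/mol for the 4-fluorophenyl member and +19.0 kcal/mol for the isopropyl member.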